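I start where the forecaster started, with the two drawings and nothing else. The forecaster pictured a nitrogen substituent that would hop from one carbon to its neighbour.

Let me lay out the atoms. The reactant is `C=C[N:1](N)[CH:7](N)[C-:3]=[NH2+:2]`. C3 carries a formal negative charge and is drawn double bonded to N2, which carries the formal positive charge. C7 sits next to C3. C7 bears one hydrogen, an amino group and N1. N1 itself bears a vinyl group and an amino group. The product is `C=C[N:1](N)/[C:3]([NH2:2])=[CH:7]\N`. It is drawn with no formal charges.

What has to change? N1-C3 forms. N1-C7 breaks. C3-N2 drops to a single bond. C3-C7 rises to a double bond. N1, C3 and C7 are the reacting atoms, so the transition state holds a ring of three atoms.

Now the forecaster's line of thought. The forecaster reasoned that the charged reactant would give way to a neutral conjugated product with a new carbon-carbon double bond. It reasoned that the step should therefore release a lot of energy. With such a driving force the forecaster expected the saddle point to come before the midpoint. The breaking bond should then be stretched only a little beyond a normal single bond, and the forming bond should still be long. On the barrier the forecaster argued two ways. It thought that the lone pair on N1 would be partly shared with its vinyl and amino neighbours, and that this should keep the barrier from vanishing, though it was mistaken about the amino group, which is itself a lone-pair donor and not a π acceptor. It also thought that a high-energy carbanion and a tight three-centre shift should keep the barrier moderate.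

I turn to the calculation, geometry before energy. How does the path run? In the calculation the path runs in one stage. The saddle point has a single imaginary frequency of 294i cm-1. I want the reference lengths next. The calculation gives N1-C7 at 1.48 Å at the reactant end of the path. It gives N1-C3 at 1.42 Å at the product end of the path. At the saddle point the three-membered ring shows lengths of 1.57 Å for N1-C3 and 1.91 Å for N1-C7 at the transition state.

How far have the bonds changed there? A word on definitions: the bond orders are of Wiberg's kind, in the IAO basis and the charges are IAO charges, at B3LYP-D3(BJ)/def2-SVP. The calculation gives an N1-C3 bond order of 0.75 at the transition state and an N1-C7 bond order of 0.38. The two bonds on the flank of the ring come next, with a C3-N2 bond order of 1.13 and a C3-C7 bond order of 1.10. As a measure of progress, on average the two forming and breaking bonds stand at 67% of their change in bond order. The calculation also gives a synchronicity of 0.93 at the transition state.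

What moves in the imaginary mode? There N1-C7 makes up 90% of the stretching of the two forming and breaking bonds in the imaginary mode.

Now the charges. On the carbanion carbon the calculation gives a charge of -0.16 e on C3 at the reactant end of the path and a charge of -0.23 e on C3 at the transition state. On the migrating nitrogen it gives a charge of -0.11 e on N1 at the reactant end of the path and a charge of -0.02 e on N1 at the transition state.

Now I need energies. The convention: unless something else is named, an energy here is an electronic energy at ωB97M-V/def2-TZVP on geometries from B3LYP-D3(BJ)/def2-SVP in the gas phase, and a barrier is counted from the minimum at the reactant end of the path. The calculation gives a reaction energy of -29.7 kcal/mol in electronic energy between the minima at the two ends of the path at ωB97M-V/def2-TZVP//B3LYP-D3(BJ)/def2-SVP in the gas phase. For the climb it gives a 29.1 kcal/mol barrier in electronic energy above the minimum at the reactant end of the path at ωB97M-V/def2-TZVP//B3LYP-D3(BJ)/def2-SVP in the gas phase.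

I go through the items one by one. On the forming bond: the blind forecast of 2.05 Å for N1-C3 at the transition state came out 0.48 Å too long. On the breaking bond: the forecast of 1.70 Å for N1-C7 came out 0.21 Å too short. On the position of the saddle point: the blind forecast that the transition state would be early does not hold: the saddle point is late. On the barrier: the blind forecast of 20.0 kcal/mol for the barrier in electronic energy above the minimum at the reactant end of the path at ωB97M-V/def2-TZVP//B3LYP-D3(BJ)/def2-SVP in the gas phase came out 9.1 kcal/mol too low.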